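`O=[C:7]=[CH:3]F.Clc1ccccc1[CH:9]=[O:5]`

In each of the four members a ketene meets the same aldehyde, and the groups beside the reacting atoms can be read straight from the drawings. The aldehyde carbon C9 bears a hydrogen and a benzene ring with a chlorine on the ring carbon next to the point of attachment; its oxygen is O5. Neither of these changes along the series. The central ketene carbon C7 carries only its own oxygen and its double bond to C3, and C3 bears a hydrogen and the one group that varies. The labelled reaction of the fluoro member is `O=[C:7]=[CH:3]F.Clc1ccccc1[CH:9]=[O:5]>>O=[C:7]1[C@H:3](F)[C@H:9](c2ccccc2Cl)[O:5]1`. The other ketenes are the methyl member's `CC=C=O`, the chloro member's `O=C=CCl` and the bromo member's `O=C=CBr`, each meeting the aldehyde `O=Cc1ccccc1Cl`.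

In all of them C3-C9 forms and C7-O5 forms, while C3-C7 drops to a single bond and C9-O5 drops to a single bond. The product is a four-membered ring of three carbons and one oxygen, with the former ketene oxygen left as a carbonyl group outside the ring. The varied group stands directly on a reacting atom, at one end of the new C3-C9 bond. Three members place a halogen there, so that a fluorine, chlorine or bromine atom is bonded to C3; the fourth places a carbon there, that of the methyl group.

What would each group do to the climb? From the structures one would expect the aldehyde oxygen to attack C7 with negative charge building on C3. The forecaster reasoned that the group on C3 would act through its handling of that charge and through its effect on C7. It reasoned that the methyl group would make C7 a poorer target and would destabilise charge on C3. The forecaster expected that methyl would therefore give the highest barrier. The three halogens were expected to make C7 a better target and to give barriers below that of methyl. The forecaster thought that the tight lone pairs of fluorine would repel the charge on C3. Donation from fluorine into the ketene would also offset part of its activating pull. Chlorine and bromine would spread the charge over a diffuse shell, and bromine would do this best. The forecaster concluded that the barriers would rise from bromo through chloro and fluoro to methyl.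

The calculation now takes over. The level is ωB97M-V/def2-TZVP//B3LYP-D3(BJ)/def2-SVP in the gas phase and the energies are given in electronic energy, unless something else is named; a barrier is counted from the separated molecules. The blind forecast that the barriers would rise in the order the bromo member, the chloro member, the fluoro member and the methyl member does not hold: in rising order of the barrier in electronic energy above the separated molecules at ωB97M-V/def2-TZVP//B3LYP-D3(BJ)/def2-SVP in the gas phase: the fluoro member, 11.4 kcal/mol; the chloro member, 17.0 kcal/mol; the bromo member, 18.5 kcal/mol; the methyl member, 22.1 kcal/mol. The four members span a range of 10.7 kcal/mol between the lowest and the highest value of the barrier in electronic energy above the separated molecules at ωB97M-V/def2-TZVP//B3LYP-D3(BJ)/def2-SVP in the gas phase in the series.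

With the barriers in hand, what else differs from member to member at the transition state? By bond order is meant the Wiberg bond order in the IAO basis, by charge the IAO charge, at B3LYP-D3(BJ)/def2-SVP. The transition state is early in all four members. The question of how far each new bond has come starts with C3-C9. C3-C9 has covered 20% of the way to its product bond order at the transition state of the fluoro member, and C3-C9 has covered 25% of the way to its product bond order at the transition state of the methyl member. C3-C9 has covered 21% of the way to its product bond order at the transition state of the chloro member, and C3-C9 has covered 22% of the way to its product bond order at the transition state of the bromo member. The other new bond is C7-O5. In rising order of the share of its change in bond order that C7-O5 has made at the transition state: the fluoro member, 39%; the methyl member, 45%, and the chloro member, 46%, and the bromo member, 47%, about the same. In rising order of the length of C7-O5 at the transition state: the bromo member, 1.71 Å, and the chloro member, 1.72 Å, and the methyl member, 1.74 Å, about the same; the fluoro member, 1.80 Å. At the transition state of the bromo member, C3-C9 is less advanced than C7-O5, and C7-O5 is further along than C3-C9 at the transition state of the chloro member.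

Now the charges, beginning at C3. In rising order of the charge on C3 at the transition state: the bromo member, -0.38 e; the chloro member, -0.32 e; the methyl member, -0.26 e; the fluoro member, -0.01 e. Does the charge on C3 go along with the barrier here?
Among the four members, in four of the six pairs that differ in both, the lower barrier in electronic energy above the separated molecules at ωB97M-V/def2-TZVP//B3LYP-D3(BJ)/def2-SVP in the gas phase goes with the less negative charge on C3 at the transition state, in the other two with the more negative: the two do not go one way together. The neighbouring atoms are the next place to look. In rising order of the charge on C7 at the transition state: the fluoro member, 0.41 e; the bromo member, 0.44 e, and the chloro member, 0.44 e, and the methyl member, 0.44 e, about the same. On the aldehyde atoms, the fluoro member has 0.21 e on C9 at the transition state of the fluoro member and -0.40 e on O5. The methyl member's aldehyde atoms hold 0.21 e on C9 at the transition state of the methyl member and -0.41 e on O5. The chloro member has 0.21 e on C9 at the transition state of the chloro member and -0.38 e on O5. The bromo member shows 0.21 e on C9 at the transition state of the bromo member and -0.38 e on O5.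

The last quantity to set beside the series is the reaction energy. In rising order of the reaction energy in electronic energy between the separate, relaxed molecules of the two sides at ωB97M-V/def2-TZVP//B3LYP-D3(BJ)/def2-SVP in the gas phase: the fluoro member, -44.2 kcal/mol; the chloro member, -37.3 kcal/mol; the bromo member, -35.9 kcal/mol, and the methyl member, -34.9 kcal/mol, about the same. Does the reaction energy go along with the barrier here?
Among the four members, in every pair that differs in both, the lower barrier in electronic energy above the separated molecules at ωB97M-V/def2-TZVP//B3LYP-D3(BJ)/def2-SVP in the gas phase goes with the lower reaction energy between the separate, relaxed molecules of the two sides; in one further pair the barrier differs though the reaction energy does not.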